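`O=c1o[cH:9][cH:1][cH:7][cH:3]1.FC(F)(F)[CH:2]=[CH2:8]>>O=C1O[C@@H:9]2[CH:1]=[CH:7][C@H:3]1[C@@H:2](C(F)(F)F)[CH2:8]2`

`O=c1o[cH:9][cH:1][cH:7][cH:3]1.Cc1ccc([CH:2]=[CH2:8])cc1>>Cc1ccc([C@H:2]2[C@@H:3]3C(=O)O[C@@H:9]([CH:1]=[CH:7]3)[CH2:8]2)cc1`

The two reactions shown share their class: either one, taken from left to right as drawn, is a Diels-Alder reaction of a 2-pyrone with an alkene.

Same in both: the left-hand side holds the pyrone, a six-membered ring with C3, C7, C1 and C9 in a row, C3 bonded to the carbonyl carbon and C9 to the ring oxygen. Beside it stands an alkene with the C2-C8 double bond, and C8 is its methylene end. The right-hand side is one bridged molecule in the trifluoromethyl member and in the 4-methylphenyl member alike.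

New on the right in both: two bonds, C3-C2 and C9-C8. They close a six-membered carbon ring through C3, C2, C8, C9, C1 and C7, and the carbonyl carbon and ring oxygen now form a bridge between C3 and C9. No connection between two atoms is gone. C2-C8 drops to a single bond, as do C3-C7 and C1-C9. C7-C1 rises to a double bond.

The one changed group stands on C2. In the trifluoromethyl member it is a carbon carrying three fluorines; in the 4-methylphenyl member it is a benzene ring joined through one ring carbon, with a methyl group on the ring carbon opposite. On the left, the group sits directly on an alkene carbon, next to C8. On the right, it sits on C2, an atom with a new bond, next to C3 and C8, and two bonds from C9.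

Neither the kind of energy nor the medium changes: each number is an electronic reaction energy in the gas phase; a difference of 1.0 kcal/mol or less is too close to call; above that, the lower reaction energy is the more negative or less positive one; both reaction energies are defined alike: the difference between the separate, relaxed molecules of the two sides, with the left-hand side subtracted; reactants and products keep the structures optimised at B3LYP-D3(BJ)/def2-SVP, at whichever level their energy is computed.

The trifluoromethyl member has a reaction energy of -20.8 kcal/mol at B3LYP/def2-SVP, the 4-methylphenyl member one of -13.6 kcal/mol; the trifluoromethyl member's reaction energy is the lower of the two, by 7.2 kcal/mol.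

At B3LYP-D3(BJ)/def2-SVP the trifluoromethyl member shows a reaction energy of -29.2 kcal/mol, the 4-methylphenyl member one of -23.3 kcal/mol; the trifluoromethyl member's reaction energy is the lower of the two, by 5.9 kcal/mol.

The difference, the 4-methylphenyl member's reaction energy less the trifluoromethyl member's, is what a formal exchange would cost or give: the 4-methylphenyl member's reaction forwards together with the trifluoromethyl member's backwards.

Putting B3LYP-D3(BJ)/def2-SVP in place of B3LYP/def2-SVP shifts the trifluoromethyl member's reaction energy by -8.4 kcal/mol and the 4-methylphenyl member's by -9.7 kcal/mol; that takes the difference from +7.2 kcal/mol to +5.9 kcal/mol: a change of 1.3 kcal/mol.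

In this class, where 178 pairs of 125 reactions are counted, the median sizes are 9.7 kcal/mol for the shift of a reaction energy and 0.7 kcal/mol for the change of a difference; in eight pairs out of ten the change stays at 1.2 kcal/mol or less; for the 131 pairs that can be ranked at B3LYP/def2-SVP, the ranking at B3LYP-D3(BJ)/def2-SVP is the same in 112, reversed in none and too close to call in 19; this pair is part of that count.

If the pair is a new one of this class, the difference at B3LYP-D3(BJ)/def2-SVP can be put equal to the one at B3LYP/def2-SVP, a rule that is off by 1.2 kcal/mol or less eight times out of ten; the lower member stays the lower in 112 of 131 pairs that can be ranked; for a single reaction energy the median shift is 9.7 kcal/mol, two times the difference's 0.7 kcal/mol or more; what is measured is the change of level, not the error of either level.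

The rule, applied to this pair, misses by 1.3 kcal/mol, outside the 1.2 kcal/mol allowed; at B3LYP/def2-SVP as at B3LYP-D3(BJ)/def2-SVP, the lower reaction energy belongs to the trifluoromethyl member.

How often such an estimate holds was counted on some computed cases of the class; for further cases it may hold less often.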